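I have one drawing to read: `[CH2:9](CCC[N:3](C(C)(C)C)CC(Nc1c([nH]c(c1C)/C=C1/c2cc(ccc2NC1=O)F)C)=O)[Br:2]>>c12ccc(F)cc1/C(C(=O)N2)=C/c1[nH]c(C)c(c1C)NC(=O)C[N+:3]1(CCC[CH2:9]1)C(C)(C)C.[Br-:2]`. The forecaster thought of the charges right away: two neutral centres would become a separated cation and anion. As drawn, the step is a displacement of bromide by an amine of the same chain, which closes a ring.

Now I read the drawing myself. N3 carries a tert-butyl group, a methylene next to the amide carbonyl, and a chain of four carbons. The terminal carbon of that chain is C9, and C9 bears Br2. N3-C9 forms. C9-Br2 breaks. The product holds a five-membered ring with a positive nitrogen, and bromide stands apart as an anion. That is all I can read off the drawing, so I commit to it.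

Back to the forecast, item by item. The forecaster argued that this charge separation would be costly. It reasoned that a late transition state should come with it. The forecaster expected the new quaternary centre with its tert-butyl group to raise the barrier. The forecaster thought that the amide carbonyl would slightly weaken N3 as a nucleophile. On the other side, the ring closure should be favourable. The forecaster expected the amide hydrogen to reach the departing bromide and ease the cost. It reasoned that the nearby positive nitrogen would hold the bromide and keep the separation cost moderate. The forecaster concluded that these costs and helps would balance into one value for the barrier. The forecaster pictured C9-Br2 strongly stretched at a late, product-like saddle point. It pictured N3-C9 as fairly advanced.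

I leave those guesses as they stand and turn to the calculation. Both energies and geometries were taken from a neural network potential, OrbMol v2. The zero is the reactant-side minimum, with gas-phase electronic energy, except where stated.

My first question is how high the step climbs. The calculation assigns this step a barrier of 29.2 kcal/mol. The blind forecast of 24.0 kcal/mol for the barrier turned out 5.2 kcal/mol too low. My next question concerns the two sides of the step. Here the calculation adds a reaction energy that comes to -2.1 kcal/mol from one end of the path to the other, where the products lie together as an ion pair. The barrier is that of one starting conformer.

I turn to the bonds themselves. Wiberg bond orders stem from GFN2-xTB. I read C9-Br2 with a bond order of 0.55 in the transition structure and N3-C9 with a bond order of 0.32. By these bond orders, the saddle lies earlier than the late, product-like one that the forecaster pictured.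

Now the lengths, one bond at a time. I take the breaking bond next. The optimised structures have a C9-Br2 length of 1.95 Å at the reactant end of the path and C9-Br2 at 2.49 Å in the transition structure. The guess of 2.50 Å for C9-Br2 lay 0.01 Å too long. One bond remains. For the forming bond, the calculation gives an N3-C9 distance of 1.53 Å at the product end of the path and N3-C9 at 2.08 Å at the saddle. The guess of 2.05 Å for N3-C9 turned out 0.03 Å too short. The potential approximates ωB97M-V/def2-TZVPD.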